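`C/[N:4]=[CH:5]/[CH:1]=[C:6](/C(F)F)[O:9][C:3](C)=O`

Start with what stands at the reacting atoms: N4 carries a methyl group, C3 is the carbonyl carbon of an acetyl group on O9, and O9 sits on C6, which also bears a difluoromethyl group. The step as drawn, with labels: `C/[N:4]=[CH:5]/[CH:1]=[C:6](/C(F)F)[O:9][C:3](C)=O>>C[N:4](/[CH:5]=[CH:1]\[C:6](C(F)F)=[O:9])[C:3](C)=O`. As drawn, from left to right, this step is a 1,5-shift of an acyl group from oxygen to nitrogen. On the left stands an open-chain imine, methylated at its nitrogen N4 and joined through C5 and C1 to an enol acetate; the chain runs N4, C5, C1, C6, O9. On the right stands an open-chain enamide with a ketone at its far end: N4 now holds the methyl group, the acetyl group and C5, and C6 is the ketone carbon. Neither molecule carries a formal charge. The new bond is N4-C3, and O9-C3 is lost: C3 passes from O9 to N4. Along the chain, N4-C5 drops to a single bond, C5-C1 rises to a double bond, C1-C6 drops to a single bond, and C6-O9 rises to a double bond. O9 has two neighbours on the left, C3 and C6, and one on the right, C6. Across the C5-C1 double bond of the product, N4 and C6 are drawn cis. One set of geometries, optimised at B3LYP-D3(BJ)/def2-SVP, serves both levels; the comparison is of electronic energies in the gas phase; a reaction energy is the difference between the reactant and the product, each at its lowest located minimum. This step's reaction energy is -11.4 kcal/mol at B3LYP-D3(BJ)/def2-SVP and -10.1 kcal/mol at B3LYP-D3(BJ)/def2-TZVP: a shift of +1.3 kcal/mol. Among the 156 steps counted for this class, the same change of level shifts the reaction energy by +1.5 kcal/mol in the median, by +0.6 kcal/mol to +2.4 kcal/mol in eight of ten; this step is among those counted and lies inside that span. For a further step of this class, the estimate of the reaction energy at B3LYP-D3(BJ)/def2-TZVP is the value at B3LYP-D3(BJ)/def2-SVP plus 1.5 kcal/mol, give or take 0.9 kcal/mol (how far that span reaches from its median); that margin is on the change of level alone. For this step the rule yields -11.4 kcal/mol plus 1.5 kcal/mol, that is -9.9 kcal/mol; at B3LYP-D3(BJ)/def2-TZVP the calculation gives -10.1 kcal/mol, a gap of 0.2 kcal/mol, inside the margin.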